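The forecaster could see the two drawn structures, the list of bonds that change, and the kind of number that was asked for. It could see no energy, no length and no bond order from the calculation. The reactant is `[H]/[O+:1]=[C-:7]/[C:4](=C)[C:8](C)(C)C` and the product is `C=[C:4]=[C:7]([OH:1])[C:8](C)(C)C`.

What do the drawings alone say? In the reactant, C8 is the central carbon of the tert-butyl group and is bonded to C4. C4 also carries a terminal methylene group and is bonded to C7, and C7 is bonded to O1, which bears a hydrogen. In the product the tert-butyl group stands on C7. C8-C7 forms and C8-C4 breaks. The three atoms C4, C7 and C8 make up the ring of the transition state.

How did the forecaster arrive at a barrier? The forecaster pictured the step as the shift of an alkyl group onto a carbene carbon. It reasoned that such shifts should be easy, and that the three methyl groups would steady positive character on the migrating carbon. The forecaster argued that the oxygen would donate into the empty orbital on C7, which should make the shift cost more. Weighing the two sides, it expected a middling barrier.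

How did it arrive at the geometry? The forecaster thought that the step should release a good deal of energy, since a divalent carbon would become a fully bonded one. The forecaster concluded that the transition state would therefore be early. It expected C8-C4 to be stretched but still close to an ordinary bond, while C8-C7 should still be long.

What does the saddle point look like in the calculation? The calculation gives lengths of 2.06 Å for C8-C7 and 2.03 Å for C8-C4 at the transition state. For reference, it places C8-C4 at 1.54 Å at the reactant end of the path, and the new bond ends as C8-C7 at 1.53 Å at the product end of the path. The saddle point has a single imaginary frequency of 547i cm-1.

How far have the bonds changed there? A word on definitions comes in here: the charges are IAO charges and the bond orders are of Wiberg's kind, in the IAO basis, at B3LYP-D3(BJ)/def2-SVP. The calculation finds a bond order of 0.37 for C8-C7 at the transition state and a bond order of 0.44 for C8-C4. On the measure of progress, the two forming and breaking bonds have made 46% of their change in bond order on average. As for the course of the path, along the path the bonds change in one stage.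

Does the migrating carbon take up charge? The calculation puts 0.05 e on C8 at the reactant end of the path and 0.12 e on C8 at the transition state.

How high is the climb? The convention is this: unless something else is named, an energy here is an electronic energy at ωB97M-V/def2-TZVP on geometries from B3LYP-D3(BJ)/def2-SVP in the gas phase, and a barrier is counted from the minimum at the reactant end of the path. The calculation gives a barrier of 41.2 kcal/mol in electronic energy above the minimum at the reactant end of the path at ωB97M-V/def2-TZVP//B3LYP-D3(BJ)/def2-SVP in the gas phase. For the whole step it gives a reaction energy of -26.4 kcal/mol in electronic energy between the minima at the two ends of the path at ωB97M-V/def2-TZVP//B3LYP-D3(BJ)/def2-SVP in the gas phase.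

What became of each item of the forecast? On the forming bond, the blind forecast of 2.15 Å for C8-C7 at the transition state came out 0.09 Å too long, which counts as a hit. On the breaking bond, the forecast of 1.90 Å for C8-C4 came out 0.13 Å too short, which counts as a hit. On the place of the saddle point along the path, the blind forecast that the transition state would be early does not hold: the transition state is central. On the barrier, the blind forecast of 22.0 kcal/mol for the barrier in electronic energy above the minimum at the reactant end of the path at ωB97M-V/def2-TZVP//B3LYP-D3(BJ)/def2-SVP in the gas phase came out 19.2 kcal/mol too low.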